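`CC([C:6](N)=[O:8])[CH:5]([NH2:3])[CH2:9]O`

Let's begin with the ring of six atoms in which the bonds change at the saddle point, C5, N3, H3, O8, C6 and C9, and with the reaction as drawn: `CC([C:6](N)=[O:8])[CH:5]([NH2:3])[CH2:9]O>>[H]/[N:3]=[CH:5]/C(C)[C:6](N)([OH:8])[CH2:9]O`. In this step, as in every member of its class, a carbon-carbon bond forms, a hydrogen-oxygen bond forms, a carbon-carbon bond breaks, a hydrogen-nitrogen bond breaks, a carbon-nitrogen single bond becomes a double bond and a carbon-oxygen double bond becomes a single bond; the members are steps that start from one molecule, all from a public data set and recomputed here. The sorting looks at the changing bonds and at which of them share an atom, at nothing beyond in the molecule; the members hold up to 10 non-hydrogen atoms.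

What is the reactant? You are looking at an open chain with one unlabelled carbon at its centre, which bears a methyl group and a hydrogen and is joined to both C5 and C6. C6 is the carbon of an amide group: it holds the double bond to O8 and an amino group. C5 bears one hydrogen, the amino nitrogen N3 and the methylene carbon C9, and C9 bears a hydroxyl group. N3 carries two hydrogens, and one of them is H3.

Which bonds change at the carbon end? C5-C9 breaks and C9-C6 forms, so the hydroxymethyl group stands on C6 in the product. And what happens to H3? N3-H3 breaks and O8-H3 forms. C5-N3 rises to a double bond, and C6-O8 drops to a single bond.

What is new in the product? You now have an imine at C5, with N3 bearing one hydrogen, and C6 bears a hydroxyl group at O8 beside its amino group and the new bond to C9.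

The two barriers are taken from the minimum at the reactant end of the path; one level serves throughout, B3LYP-D3(BJ)/def2-SVP, for geometries and harmonic frequencies too; free energies are for an ideal gas at 1 atm, 298.15 K; in this class one molecule passes through the saddle point. A free energy of activation holds more than the electronic barrier: the changes in zero-point energy and thermal enthalpy, and the entropy change times minus the temperature. This step has an electronic barrier of 74.3 kcal/mol; in free energy it stands at 71.7 kcal/mol: a correction of -2.6 kcal/mol. 53 steps counted for the class: a median correction of -2.5 kcal/mol, four in five between -3.8 kcal/mol and -1.2 kcal/mol; this step's correction lies inside that range. With 2.5 kcal/mol taken off, the electronic barrier met the barrier in free energy within 1.3 kcal/mol in at least four of five counted steps; the same serves for a further step of the class. For this step the median correction gives 71.8 kcal/mol, the computed barrier 71.7 kcal/mol: a gap of 0.1 kcal/mol, inside the margin.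

How often such an estimate holds was counted on some computed cases of the class; for further cases it may hold less often.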